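The bonds to be made in `CC[N:3]=[N+:9]=[N-:1].CC(=O)N[C:6](C)=[CH2:7]>>CC[N:3]1[N:9]=[N:1][C@:6](C)(NC(C)=O)[CH2:7]1` are N3-C7 and N1-C6. As drawn, from left to right, this step is a 1,3-dipolar cycloaddition of an azide to an alkene. N3 carries the ethyl group and bonds to the methylene carbon C7. N1, the other end of the azide, bonds to C6, which bears a methyl group and the amide nitrogen. N9, the central nitrogen, takes on no new partner and ends up between N3 and N1. In the drawing, N3-N9 drops to a single bond and C7-C6 drops to a single bond. No atom is lost from either partner, and the formal charges on N9 and N1 are gone in the neutral product, `CCN1C[C@@](C)(NC(C)=O)N=N1`. At the saddle point the reacting atoms form a ring of five atoms.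

That saddle point and the minima on both sides were optimised at B3LYP-D3(BJ)/def2-SVP, and every other level is a single point on those structures. How high is the barrier at each level? How far does each number lie from the one at the level of the optimisation? What reaction energy does each level assign to the step?

The level is B3LYP-D3(BJ)/def2-SVP in the gas phase, the energies are given in electronic energy and a barrier is counted from the complex of the two partners, unless something else is named. For the optimised structures the calculation gives a 23.5 kcal/mol barrier above the complex of the two partners, in electronic energy at B3LYP-D3(BJ)/def2-SVP in the gas phase. The first single point yields a 25.9 kcal/mol barrier above the complex of the two partners, in electronic energy at M06-2X/6-31G(d)//B3LYP-D3(BJ)/def2-SVP in the gas phase. A change of both functional and basis set brings a 24.6 kcal/mol barrier above the complex of the two partners, in electronic energy at PBE0-D3(BJ)/def2-TZVP//B3LYP-D3(BJ)/def2-SVP in the gas phase. The third single point, with the same basis set under another functional, returns a 27.4 kcal/mol barrier above the complex of the two partners, in electronic energy at ωB97M-V/def2-TZVP//B3LYP-D3(BJ)/def2-SVP in the gas phase.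

Now the reaction energies, in the same order. The level of the optimisation assigns the step a -18.2 kcal/mol reaction energy between the minima at the two ends of the path, in electronic energy at B3LYP-D3(BJ)/def2-SVP in the gas phase. The first single point has a -27.9 kcal/mol reaction energy between the minima at the two ends of the path, in electronic energy at M06-2X/6-31G(d)//B3LYP-D3(BJ)/def2-SVP in the gas phase. The second comes to a -23.3 kcal/mol reaction energy between the minima at the two ends of the path, in electronic energy at PBE0-D3(BJ)/def2-TZVP//B3LYP-D3(BJ)/def2-SVP in the gas phase. The third stands at a -25.3 kcal/mol reaction energy between the minima at the two ends of the path, in electronic energy at ωB97M-V/def2-TZVP//B3LYP-D3(BJ)/def2-SVP in the gas phase.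

What separates each barrier from the one at the level of the optimisation? Going from B3LYP-D3(BJ)/def2-SVP to M06-2X/6-31G(d)//B3LYP-D3(BJ)/def2-SVP, in electronic energy in the gas phase, raises the barrier, counted from the complex of the two partners, by 2.4 kcal/mol. For the second single point, going from B3LYP-D3(BJ)/def2-SVP to PBE0-D3(BJ)/def2-TZVP//B3LYP-D3(BJ)/def2-SVP, in electronic energy in the gas phase, raises the barrier, counted from the complex of the two partners, by 1.1 kcal/mol. For the third, going from B3LYP-D3(BJ)/def2-SVP to ωB97M-V/def2-TZVP//B3LYP-D3(BJ)/def2-SVP, in electronic energy in the gas phase, raises the barrier, counted from the complex of the two partners, by 3.9 kcal/mol.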